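`[CH:7]#[N+:1][O-:8].FC(F)(F)[C:2](C(F)(F)F)=[O:6]`

Two trifluoromethyl groups sit on C2, the carbonyl carbon of `FC(F)(F)[C:2](C(F)(F)F)=[O:6]`, and one hydrogen sits on C7, the carbon end of `[CH:7]#[N+:1][O-:8]`. The whole reaction as drawn is `[CH:7]#[N+:1][O-:8].FC(F)(F)[C:2](C(F)(F)F)=[O:6]>>FC(F)(F)[C:2]1(C(F)(F)F)[O:8][N:1]=[CH:7][O:6]1`. The step drawn here, read from left to right, is a 1,3-dipolar cycloaddition of a nitrile oxide to a carbonyl group.

What is each molecule? The nitrile oxide is a chain of three heavy atoms: C7 bears its hydrogen and is triple-bonded to N1, and N1 bears O8. As drawn, N1 has a formal positive charge and O8 a formal negative charge, and the molecule as a whole is neutral. The carbonyl compound has no formal charges. Its C2 has three neighbours: O6, held by a double bond, and the carbon atoms of the two trifluoromethyl groups. Each of those two carbons bears three fluorine atoms.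

Which bonds change between these atoms? Two bonds form. C7-O6 joins the carbon end of the nitrile oxide to the carbonyl oxygen, and O8-C2 joins the oxygen end of the nitrile oxide to the carbonyl carbon. O6-C2 drops to a single bond. C7-N1, a triple bond as drawn in the nitrile oxide, is a double bond as drawn in the product.

What is new in the product? `FC(F)(F)[C:2]1(C(F)(F)F)[O:6][CH:7]=[N:1][O:8]1` holds a five-membered ring of C2, O8, N1, C7 and O6, and it has no formal charges. C2 now has four single bonds, two to oxygen and two to the trifluoromethyl groups. C7 bears its hydrogen and stands between O6 and N1.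

Geometries from B3LYP-D3(BJ)/def2-SVP; on them electronic energies in the gas phase, barriers from the separated molecules. This step's barrier is 5.7 kcal/mol at B3LYP-D3(BJ)/def2-SVP and 9.0 kcal/mol at B3LYP-D3(BJ)/def2-TZVP: it moves by +3.3 kcal/mol. For that change the class's median is +2.7 kcal/mol over 47 steps computed alike; eight of ten lie between +1.5 kcal/mol and +3.6 kcal/mol; this step lies inside that span. What to allow for on a next step of this class computed alike: 1.2 kcal/mol around the barrier at B3LYP-D3(BJ)/def2-SVP with the class's median added, as in eight of ten or more of these steps. For this step the sum is 8.4 kcal/mol and the barrier at B3LYP-D3(BJ)/def2-TZVP 9.0 kcal/mol: 0.6 kcal/mol apart, within the allowance; with nothing added the two barriers lie 3.3 kcal/mol apart; this step is one of the 47 steps counted.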